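I read the drawing: `c1ccc(S[C:6]([CH:1]=[CH2:4])=[CH2:9])cc1.FC[CH:3]=[O:2]>>FC[C@H:3]1[CH2:4][CH:1]=[C:6](Sc2ccccc2)[CH2:9][O:2]1`. A phenylthio group sits on C6. C6 also carries the methylene end C9 and is joined to C1, and C1 carries the methylene end C4. On the other molecule a fluoromethyl group sits on the carbonyl carbon C3, which is double-bonded to O2.

I take the bonds now. C4-C3 forms and C9-O2 forms. C4-C1 drops to a single bond, C6-C9 drops to a single bond, and C3-O2 drops to a single bond. C1-C6 rises to a double bond. The product holds a six-membered ring.

The step drawn here, read from left to right, is a hetero-Diels-Alder reaction of a diene with a heterodienophile.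

I set out the forecaster's reasoning next. The forecaster thought the arylthio group on C6 would help an electron-poor carbonyl partner. The forecaster reasoned that the fluoromethyl group would make C3 more electrophilic and lower the barrier. The forecaster argued that C3 would attack the less favoured terminus of the diene. That mismatch should cost energy. The forecaster reasoned that a carbonyl partner would release less energy than an all-carbon one because a strong carbon-oxygen double bond is traded for a single bond. The forecaster guessed a barrier and a reaction energy from that balance.

I fix the convention: energies are given in electronic energy at ωB97M-V/def2-TZVP//B3LYP-D3(BJ)/def2-SVP in the gas phase and a barrier is counted from the separated molecules, unless something else is named. The calculation places the saddle point at a 21.9 kcal/mol barrier above the separated molecules, in electronic energy at ωB97M-V/def2-TZVP//B3LYP-D3(BJ)/def2-SVP in the gas phase.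

The blind forecast of 28.0 kcal/mol for the barrier in electronic energy above the separated molecules at ωB97M-V/def2-TZVP//B3LYP-D3(BJ)/def2-SVP in the gas phase was 6.1 kcal/mol too high.

I go through the kinds of energy in turn. Zero-point energy comes next, and I write down a 24.6 kcal/mol barrier above the separated molecules, in electronic energy with zero-point energy at ωB97M-V/def2-TZVP//B3LYP-D3(BJ)/def2-SVP in the gas phase. The enthalpy of activation is the heat content of the saddle point minus that of the reactants, with the vibrational terms included. Here I get a 23.4 kcal/mol barrier above the separated molecules, in enthalpy at ωB97M-V/def2-TZVP//B3LYP-D3(BJ)/def2-SVP in the gas phase. Free energy is the next stop, with a 38.4 kcal/mol barrier above the separated molecules, in free energy (harmonic, 1 atm) at ωB97M-V/def2-TZVP//B3LYP-D3(BJ)/def2-SVP in the gas phase. The treatment of the low modes brings a 38.7 kcal/mol barrier above the separated molecules, in free energy (low modes after Grimme, 1 atm) at ωB97M-V/def2-TZVP//B3LYP-D3(BJ)/def2-SVP in the gas phase. The change of standard state brings a 36.5 kcal/mol barrier above the separated molecules, in free energy (harmonic, 1 M) at ωB97M-V/def2-TZVP//B3LYP-D3(BJ)/def2-SVP in the gas phase. Both changes at once bring a 36.8 kcal/mol barrier above the separated molecules, in free energy (low modes after Grimme, 1 M) at ωB97M-V/def2-TZVP//B3LYP-D3(BJ)/def2-SVP in the gas phase.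

Now the starting point of the count. I move the zero and commit to a 24.4 kcal/mol barrier above the complex of the two partners, in electronic energy at ωB97M-V/def2-TZVP//B3LYP-D3(BJ)/def2-SVP in the gas phase.

Counted from the complex of the two partners the barrier in electronic energy at B3LYP-D3(BJ)/def2-SVP in the gas phase is 4.9 kcal/mol higher than counted from the separated molecules. One caution: in a basis of this size each partner borrows the other's basis functions once the two are close, which lowers the complex and the transition state by a few kcal/mol against the separated molecules (basis-set superposition).

Now I look at where the step leads. The path ends with a reaction energy that comes to -25.2 kcal/mol between the minima at the two ends of the path, in electronic energy at ωB97M-V/def2-TZVP//B3LYP-D3(BJ)/def2-SVP in the gas phase. I note a reaction energy that comes to -23.5 kcal/mol between the minima at the two ends of the path, in electronic energy at B3LYP-D3(BJ)/def2-SVP in the gas phase. I also find a reaction energy that comes to -30.9 kcal/mol between the separate, relaxed molecules of the two sides, in electronic energy at ωB97M-V/def2-TZVP//B3LYP-D3(BJ)/def2-SVP in the gas phase.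

The blind forecast of -22.0 kcal/mol for the reaction energy in electronic energy between the separate, relaxed molecules of the two sides at ωB97M-V/def2-TZVP//B3LYP-D3(BJ)/def2-SVP in the gas phase was 8.9 kcal/mol too high.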